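`C[NH:3]O.C=[C:8](C)[C:4](=O)O`

Four bonds change in this step. N3-H3 breaks and C4-C8 breaks, while N3-C4 forms and H3-C8 forms. The labelled equation is `C[NH:3]O.C=[C:8](C)[C:4](=O)O>>C[N:3](O)[C:4](=O)O.C=[CH:8]C`. One reactant, `C[NH:3]O`, has a nitrogen atom that bears a methyl group, a hydroxyl group and the hydrogen H3. The other reactant, `C=[C:8](C)[C:4](=O)O`, has the carboxyl carbon C4 attached to C8, and C8 in turn bears a methyl group and a terminal methylene group through a double bond. As drawn, the carboxyl group passes from carbon to nitrogen and the hydrogen goes the opposite way, which leaves `CN(O)C(=O)O` and `C=[CH:8]C`. The double bond at C8 is drawn in the same place on both sides of the equation.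

At the saddle point the reacting atoms N3, C4, C8 and H3 form a ring of four atoms. The saddle point and the minima on both sides were optimised at B3LYP-D3(BJ)/def2-SVP in the gas phase; each further level enters as a single point on those optimised geometries. Two questions are open for a reader who meets a barrier for this step in a paper. How high is the barrier at the level of the geometries? What does each of the other three levels give for the same set of structures? A convention is needed before any value is quoted: energies are given in electronic energy at B3LYP-D3(BJ)/def2-SVP in the gas phase, unless something else is named, and a barrier is counted from the separated molecules.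

For the carboxyl transfer, the calculation at the level of the optimisation yields a barrier in electronic energy above the separated molecules at B3LYP-D3(BJ)/def2-SVP in the gas phase that comes to 58.8 kcal/mol. Without the dispersion term in the name of the level, the result is a barrier in electronic energy above the separated molecules at B3LYP/def2-SVP//B3LYP-D3(BJ)/def2-SVP in the gas phase that comes to 64.8 kcal/mol. A third evaluation delivers a barrier in electronic energy above the separated molecules at M06-2X/def2-TZVP//B3LYP-D3(BJ)/def2-SVP in the gas phase that comes to 65.8 kcal/mol. The fourth evaluation returns a barrier in electronic energy above the separated molecules at ωB97M-V/def2-TZVP//B3LYP-D3(BJ)/def2-SVP in the gas phase that comes to 66.5 kcal/mol.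

The reaction energies form a separate matter, and they concern the two sides of the equation alone. For the exchange as written, the optimisation level has a reaction energy in electronic energy between the separate, relaxed molecules of the two sides at B3LYP-D3(BJ)/def2-SVP in the gas phase that comes to -5.4 kcal/mol. Next in the order of levels stands a reaction energy in electronic energy between the separate, relaxed molecules of the two sides at B3LYP/def2-SVP//B3LYP-D3(BJ)/def2-SVP in the gas phase that comes to -5.8 kcal/mol. Then comes a reaction energy in electronic energy between the separate, relaxed molecules of the two sides at M06-2X/def2-TZVP//B3LYP-D3(BJ)/def2-SVP in the gas phase that comes to -4.1 kcal/mol. The remaining entry is a reaction energy in electronic energy between the separate, relaxed molecules of the two sides at ωB97M-V/def2-TZVP//B3LYP-D3(BJ)/def2-SVP in the gas phase that comes to -3.2 kcal/mol.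

What remains is the shift of the barrier against the level of the geometries, taken in the same order. Going from B3LYP-D3(BJ)/def2-SVP to B3LYP/def2-SVP//B3LYP-D3(BJ)/def2-SVP, in electronic energy in the gas phase, raises the barrier, counted from the separated molecules, by 6.1 kcal/mol. Going from B3LYP-D3(BJ)/def2-SVP to M06-2X/def2-TZVP//B3LYP-D3(BJ)/def2-SVP, in electronic energy in the gas phase, raises the barrier, counted from the separated molecules, by 7.0 kcal/mol. Going from B3LYP-D3(BJ)/def2-SVP to ωB97M-V/def2-TZVP//B3LYP-D3(BJ)/def2-SVP, in electronic energy in the gas phase, raises the barrier, counted from the separated molecules, by 7.7 kcal/mol.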